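A sceptic starts from the drawing: `O=C(C(F)(F)F)[C:8](C(=O)C(F)(F)F)=[S+:7][O-:9].CC(=O)[C:6]#[CH:5]>>CC(=O)[C:6]1=[CH:5][O:9][S:7][C:8]1(C(=O)C(F)(F)F)C(=O)C(F)(F)F`. C8 carries two trifluoroacetyl groups and is double-bonded to S7, and S7 bears O9. S7 has a formal positive charge and O9 a formal negative one. In the other partner, C6 carries an acetyl group, C5 carries a hydrogen, and a triple bond joins the two atoms.

As drawn, from left to right, this step is a 1,3-dipolar cycloaddition of a sulfine (a thiocarbonyl oxide) to an alkyne.

Which bonds must change, going by the drawing? C8-C6 and O9-C5 form, and a five-membered ring closes through C6, C5, O9, S7 and C8. C8-S7 drops to a single bond, and C6-C5 is drawn double in the product.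

Where were the structures found? The saddle point and the minima on both sides were optimised at B3LYP-D3(BJ)/def2-SVP, and every other level here is a single point on those geometries. At the saddle point, the reacting atoms form a ring of five atoms.

Two questions stay open. How high is the barrier at this saddle point, and how far does that number differ from level to level? Any figure needs its convention stated: what follows is electronic energy at B3LYP-D3(BJ)/def2-SVP in the gas phase, with each barrier counted from the separated molecules, wherever nothing else is named.

Start with a change of basis set alone: from B3LYP-D3(BJ)/def2-SVP to B3LYP-D3(BJ)/def2-TZVP//B3LYP-D3(BJ)/def2-SVP the barrier, counted from the separated molecules, rises by 10.9 kcal/mol; both barriers are in electronic energy in the gas phase. Now change the functional as well as the basis set: from B3LYP-D3(BJ)/def2-SVP to PBE0-D3(BJ)/def2-TZVP//B3LYP-D3(BJ)/def2-SVP the barrier, counted from the separated molecules, rises by 9.9 kcal/mol; both barriers are in electronic energy in the gas phase.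

What, then, are the barriers themselves? For this saddle point, the barrier in electronic energy above the separated molecules in the gas phase, always with the saddle point and the minima on both sides as optimised at B3LYP-D3(BJ)/def2-SVP, comes to 6.0 kcal/mol at B3LYP-D3(BJ)/def2-SVP, 16.9 kcal/mol at B3LYP-D3(BJ)/def2-TZVP and 15.9 kcal/mol at PBE0-D3(BJ)/def2-TZVP.

How far apart do the two sides of the reaction lie? The calculation starts from a -75.3 kcal/mol reaction energy between the separate, relaxed molecules of the two sides, in electronic energy at B3LYP-D3(BJ)/def2-SVP in the gas phase. Next comes a -55.1 kcal/mol reaction energy between the separate, relaxed molecules of the two sides, in electronic energy at B3LYP-D3(BJ)/def2-TZVP//B3LYP-D3(BJ)/def2-SVP in the gas phase. The remaining entry is a -63.9 kcal/mol reaction energy between the separate, relaxed molecules of the two sides, in electronic energy at PBE0-D3(BJ)/def2-TZVP//B3LYP-D3(BJ)/def2-SVP in the gas phase.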